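Which bonds have to be made and broken in `C[Si:9](C)(C)[N:4](c1cc(F)cc(F)c1)[CH:1]=[O:8]>>C[Si:9](C)(C)[O:8]/[CH:1]=[N:4]/c1cc(F)cc(F)c1`? Si9-O8 has to form and Si9-N4 has to break. The step drawn here, read from left to right, is a 1,3-shift of a silyl group from nitrogen to oxygen.

Take the left side with me. What are you looking at? It is a formamide with three substituents on its nitrogen: N4 carries the silicon Si9, the formyl carbon C1 and an aromatic ring. Si9 bears three methyl groups, and all three stay on it through the step. C1 bears one hydrogen and is double-bonded to O8. The aromatic ring is a six-membered benzene ring, with a fluorine on each of the two carbons meta to the ring carbon bonded to N4. Neither side of the reaction carries a formal charge.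

Where does the silicon have to go? Read the chain Si9, N4, C1, O8: silicon stands at one end and oxygen at the other, and C1 lies between the old site and the new one. Which other bonds must change? N4-C1 rises to a double bond, and C1-O8 drops to a single bond.

Now look at the right side. The new bonds are Si9-O8 and the double bond N4-C1. O8 now bears silicon and C1, N4 bears C1 and the aromatic ring, and C1 still holds its hydrogen. As drawn, O8 and the aromatic ring stand on opposite sides of that double bond.

Gas phase, electronic energies, barriers from the reactant at its lowest located minimum; the geometries come from B3LYP-D3(BJ)/def2-SVP.

This step's barrier reads 19.8 kcal/mol at B3LYP-D3(BJ)/def2-SVP and 18.2 kcal/mol at ωB97M-V/def2-TZVP, a move by -1.6 kcal/mol.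

Over 77 steps of the class, computed alike, that change has a median of -2.1 kcal/mol; its middle eight tenths run from -3.8 kcal/mol to -1.5 kcal/mol: this step lies inside that span.

In eight of ten or more of these steps the class's median, added to the barrier at B3LYP-D3(BJ)/def2-SVP, gave the barrier at ωB97M-V/def2-TZVP to within 1.7 kcal/mol: on a next step of the class computed alike allow for that much.

For this step the sum is 17.7 kcal/mol and the barrier at ωB97M-V/def2-TZVP 18.2 kcal/mol: 0.5 kcal/mol apart, within the allowance.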